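`CC[C@H:8]([C:2]#[C:1]C)[O:9][S:3]C`

The ring belongs to the saddle point: the reacting atoms there form a ring of five atoms, C1, C2, C8, O9 and S3. The step as drawn is `CC[C@H:8]([C:2]#[C:1]C)[O:9][S:3]C>>CC[CH:8]=[C:2]=[C:1](C)[S@@:3](C)=[O:9]`.

Walk through the left side. C8 carries the ethyl group, a hydrogen, O9 and the alkyne carbon C2. C2 is triply bonded to C1, and C1 carries a methyl group. O9 links on to S3, which bears the other methyl group. Now the right side. C1-S3 is a new bond and C8-O9 is lost. C1-C2 drops to a double bond, C2-C8 rises to a double bond, and O9-S3 rises to a double bond. The chain now runs as an allene through C8, C2 and C1, with sulfur and its oxygen on C1.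

The step drawn here, read from left to right, is a [2,3]-sigmatropic rearrangement of a propargylic sulfenate to an allenyl sulfoxide.

The saddle point and the minima on both sides were optimised at B3LYP-D3(BJ)/def2-SVP, and the other two levels in these notes are single points on those structures. Open for me: how high is the barrier at the geometry's own level? What do the other two levels give for this saddle point? And which sign does the reaction energy take at each level?

For all that follows, here the level is B3LYP-D3(BJ)/def2-SVP in the gas phase, energies are told in electronic energy and a barrier is measured from the reactant at its lowest located minimum, save where something else is named.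

The geometry's own level comes first, and the step costs a 20.7 kcal/mol barrier at B3LYP-D3(BJ)/def2-SVP in the gas phase, in electronic energy, above the reactant at its lowest located minimum. The first single point returns a 27.7 kcal/mol barrier at M06-2X/6-311+G(d,p)//B3LYP-D3(BJ)/def2-SVP in the gas phase, in electronic energy, above the reactant at its lowest located minimum. The second single point comes out with a 22.6 kcal/mol barrier at ωB97X-D/def2-TZVP//B3LYP-D3(BJ)/def2-SVP in the gas phase, in electronic energy, above the reactant at its lowest located minimum.

Now the product end of the path, in the same order of levels. The optimised minima give a reaction energy of 7.5 kcal/mol at B3LYP-D3(BJ)/def2-SVP in the gas phase, in electronic energy, between the reactant and the product, each at its lowest located minimum. The first single point gives a reaction energy of 11.1 kcal/mol at M06-2X/6-311+G(d,p)//B3LYP-D3(BJ)/def2-SVP in the gas phase, in electronic energy, between the reactant and the product, each at its lowest located minimum. The second single point gives a reaction energy of -2.1 kcal/mol at ωB97X-D/def2-TZVP//B3LYP-D3(BJ)/def2-SVP in the gas phase, in electronic energy, between the reactant and the product, each at its lowest located minimum.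

Back to the barrier, this time as the step from the geometry's own level to each of the others. From B3LYP-D3(BJ)/def2-SVP to M06-2X/6-311+G(d,p)//B3LYP-D3(BJ)/def2-SVP the barrier, counted from the reactant at its lowest located minimum, rises by 7.0 kcal/mol; both barriers are in electronic energy in the gas phase. For the second single point, from B3LYP-D3(BJ)/def2-SVP to ωB97X-D/def2-TZVP//B3LYP-D3(BJ)/def2-SVP the barrier, counted from the reactant at its lowest located minimum, rises by 1.9 kcal/mol; both barriers are in electronic energy in the gas phase.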